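`FC(F)(F)[C:6]1=[C:8](c2ccccc2)[C@@H:9]2CC[C@H:2]1[C:3]2=[O:5]`

A trifluoromethyl group on C6 and a phenyl group on C8 sit at the two ends of the carbon-carbon double bond in the reaction `FC(F)(F)[C:6]1=[C:8](c2ccccc2)[C@@H:9]2CC[C@H:2]1[C:3]2=[O:5]>>[O+:5]#[C-:3].FC(F)(F)[C:6]1=[CH:2]CC[CH:9]=[C:8]1c1ccccc1`. The step drawn here, read from left to right, is a cheletropic loss of carbon monoxide from a cyclic ketone to a diene. The reactant `[O:5]=[C:3]1[C@H:9]2CC[C@@H:2]1[C:6](C(F)(F)F)=[C:8]2c1ccccc1` is a bicyclic ketone. Its bridgehead carbons are C2 and C9, each bearing one hydrogen, and three bridges link them: the carbonyl carbon C3 alone, the alkene unit of C6 and C8, and two methylene groups. C3 carries O5 as the ketone oxygen and has no other substituent. C6 is bonded to C2 and C8 to C9, so each substituted alkene carbon stands next to a bridgehead. C2, C6, C8, C9 and the two methylene carbons make up a six-membered ring, and C3 spans that ring between C2 and C9. Two bonds break, C9-C3 and C2-C3, and both belong to C3, so the one-carbon bridge is lost from the bicycle. No bond forms between atoms that were unconnected in the reactant. C3 and O5 stay bonded: C3-O5 is a double bond in the ketone and is drawn as a triple bond in carbon monoxide, `[C-]#[O+]`. In the other product, `FC(F)(F)[C:6]1=[CH:2]CC[CH:9]=[C:8]1c1ccccc1`, the six-membered ring remains and its bonds are redistributed: C9-C8 rises to a double bond, C6-C2 rises to a double bond, and C8-C6 drops to a single bond. C2 and C9 are now alkene carbons with one hydrogen each, and the two new double bonds are joined through C8-C6, with the trifluoromethyl group and the phenyl group on its two carbons. Both barriers count from the reactant at its lowest located minimum, at B3LYP-D3(BJ)/def2-SVP in the gas phase, with geometries and harmonic frequencies of that level; in this class one molecule passes through the saddle point. Zero-point energy is what a molecule's vibrations keep at absolute zero; a barrier takes in its change from starting point to saddle point. The barrier goes from 35.7 kcal/mol in electronic energy to 33.1 kcal/mol with zero-point energy: by -2.6 kcal/mol. 383 reactions counted for the class: a median correction of -2.5 kcal/mol, four in five between -2.8 kcal/mol and -2.3 kcal/mol. Among these reactions a correction of -2.5 kcal/mol brought the electronic barrier to the one with zero-point energy, within a margin of 0.3 kcal/mol, in at least four cases in five. Here: 35.7 kcal/mol less 2.5 kcal/mol leaves 33.2 kcal/mol, against 33.1 kcal/mol computed: 0.1 kcal/mol apart, inside the margin.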